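Look at what sits around the reacting atoms in `C[N+:7](C)([O-:5])[CH2:1]/[CH:3]=[CH:4]/c1ccc(Br)cc1>>C[N:7](C)[O:5][C@H:4](c1ccc(Br)cc1)[CH:3]=[CH2:1]`. N7 carries two methyl groups, O5 and the allyl chain, with the positive charge on N7 and the negative charge on O5. C1 is the methylene end of that chain, joined to N7. C3 and C4 share the double bond, and C4 also carries the phenyl ring with bromine at its para position. Reading across the arrow, C4-O5 forms, C1-N7 breaks, C3-C1 rises to a double bond and C4-C3 drops to a single bond. N7 keeps O5 and both methyl groups.

As drawn, from left to right, this step is a [2,3]-Meisenheimer rearrangement of an allylic amine oxide.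

The saddle point and the minima on both sides were optimised at B3LYP-D3(BJ)/def2-SVP, and B3LYP/6-31G(d) and B3LYP-D3(BJ)/def2-TZVP are single points on those structures. A chemist planning this step has two plain questions. What does a change of level do to this one barrier? And how high is the barrier at each level?

Barriers are counted from the reactant at its lowest located minimum; unless something else is named they are given in electronic energy, in the gas phase, at B3LYP-D3(BJ)/def2-SVP. Going by the names, I take the level with both parts of its name changed, then the one with the basis set changed. For the first of these, set against B3LYP-D3(BJ)/def2-SVP, B3LYP/6-31G(d)//B3LYP-D3(BJ)/def2-SVP raises the barrier, counted from the reactant at its lowest located minimum, by 3.3 kcal/mol, both in electronic energy in the gas phase. Now the basis set alone: set against B3LYP-D3(BJ)/def2-SVP, B3LYP-D3(BJ)/def2-TZVP//B3LYP-D3(BJ)/def2-SVP raises the barrier, counted from the reactant at its lowest located minimum, by 2.8 kcal/mol, both in electronic energy in the gas phase.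

What, then, are the barriers themselves? In the calculation, the barrier in electronic energy above the reactant at its lowest located minimum in the gas phase, always with the saddle point and the minima on both sides as optimised at B3LYP-D3(BJ)/def2-SVP, comes to 10.3 kcal/mol at B3LYP-D3(BJ)/def2-SVP, 13.6 kcal/mol at B3LYP/6-31G(d) and 13.1 kcal/mol at B3LYP-D3(BJ)/def2-TZVP.

Now the two ends of the step. For the whole change, from amine oxide to product, the calculation arrives at a -11.4 kcal/mol reaction energy in electronic energy between the separate, relaxed molecules of the two sides at B3LYP-D3(BJ)/def2-SVP in the gas phase. Next in the same order stands a -10.8 kcal/mol reaction energy in electronic energy between the separate, relaxed molecules of the two sides at B3LYP/6-31G(d)//B3LYP-D3(BJ)/def2-SVP in the gas phase. The third entry is a -6.9 kcal/mol reaction energy in electronic energy between the separate, relaxed molecules of the two sides at B3LYP-D3(BJ)/def2-TZVP//B3LYP-D3(BJ)/def2-SVP in the gas phase. Outside that comparison, ωB97M-V/def2-TZVP, which benchmarks usually find more accurate, gives this step a barrier of 22.1 kcal/mol on the same geometries.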